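At the saddle point the forming bond closes a ring of three atoms through the spectator oxygen, while the reacting carbons form a ring of four, and the atoms that close both rings can be read off the labelled reaction `C[c:2]1o[c:9](N)[cH:8][cH:5]1>>C[C@@:2]12O[C@:9]1(N)[CH:8]=[CH:5]2`. The reactant `C[c:2]1o[c:9](N)[cH:8][cH:5]1` is a five-membered ring made of one oxygen and four carbons. C2 carries a methyl group, C9 carries an amino group, and both carbons are joined to the ring oxygen. C8 and C5, each bearing one hydrogen, complete the ring between them.

In the product `C[C@@:2]12O[C@:9]1(N)[CH:8]=[CH:5]2` the two carbons next to oxygen are bonded to each other: C9-C2 forms. This new bond divides the former ring into two fused rings. One holds C2, C9 and the oxygen; the other holds C2, C9, C8 and C5. The drawn double bonds move as well. C9-C8 drops to a single bond. C2-C5 drops to a single bond. C8-C5 rises to a double bond. The methyl and amino groups stay where they were, now on the two carbons shared by both rings, and no atom leaves the molecule.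

The saddle point of this step and the minima on both sides of it were optimised at B3LYP-D3(BJ)/def2-SVP in the gas phase. Every other level enters as a single point on those same geometries. Three questions are open. How high is the climb from the reactant minimum to the saddle point? What does each of the other levels give for it? By how much does the number move when the level changes?

A convention comes before any energy: unless something else is named, an energy here is an electronic energy at B3LYP-D3(BJ)/def2-SVP in the gas phase, and a barrier is counted from the minimum at the reactant end of the path. For the climb at the geometry's own level the calculation gives a barrier of 91.2 kcal/mol in electronic energy above the minimum at the reactant end of the path at B3LYP-D3(BJ)/def2-SVP in the gas phase. For the same functional and basis set taken alone, the calculation gives a barrier of 91.4 kcal/mol in electronic energy above the minimum at the reactant end of the path at B3LYP/def2-SVP//B3LYP-D3(BJ)/def2-SVP in the gas phase. The next functional comes with another basis set, and there the calculation gives a barrier of 90.0 kcal/mol in electronic energy above the minimum at the reactant end of the path at M06-2X/def2-TZVP//B3LYP-D3(BJ)/def2-SVP in the gas phase. For the remaining functional the calculation gives a barrier of 89.5 kcal/mol in electronic energy above the minimum at the reactant end of the path at ωB97M-V/def2-TZVP//B3LYP-D3(BJ)/def2-SVP in the gas phase.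

The reaction energies are taken in the same order of levels. At the geometry's own level the calculation gives a reaction energy of 71.4 kcal/mol in electronic energy between the minima at the two ends of the path at B3LYP-D3(BJ)/def2-SVP in the gas phase. Next comes a reaction energy of 71.5 kcal/mol in electronic energy between the minima at the two ends of the path at B3LYP/def2-SVP//B3LYP-D3(BJ)/def2-SVP in the gas phase. Then the calculation gives a reaction energy of 67.0 kcal/mol in electronic energy between the minima at the two ends of the path at M06-2X/def2-TZVP//B3LYP-D3(BJ)/def2-SVP in the gas phase. The series closes with a reaction energy of 65.4 kcal/mol in electronic energy between the minima at the two ends of the path at ωB97M-V/def2-TZVP//B3LYP-D3(BJ)/def2-SVP in the gas phase.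

Now the shifts of the barrier against the geometry's own level. According to the calculation, at B3LYP-D3(BJ)/def2-SVP, in electronic energy, the D3(BJ) dispersion term moves the barrier, counted from the minimum at the reactant end of the path, by 0.3 kcal/mol, which counts as about the same. For the second functional, going from B3LYP-D3(BJ)/def2-SVP to M06-2X/def2-TZVP//B3LYP-D3(BJ)/def2-SVP, in electronic energy in the gas phase, lowers the barrier, counted from the minimum at the reactant end of the path, by 1.2 kcal/mol. For the third, going from B3LYP-D3(BJ)/def2-SVP to ωB97M-V/def2-TZVP//B3LYP-D3(BJ)/def2-SVP, in electronic energy in the gas phase, lowers the barrier, counted from the minimum at the reactant end of the path, by 1.7 kcal/mol.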